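The drawn reaction `FC(F)(F)/[C:8]([CH:2]=[CH2:5])=[CH:6]\CCC/[CH:1]=[CH:4]/C(F)(F)F>>FC(F)(F)[C:8]1=[CH:2][CH2:5][C@H:4](C(F)(F)F)[C@H:1]2CCC[C@H:6]12` places one trifluoromethyl group on C8 and a second one on C4. C8 is an inner carbon of the diene C5, C2, C8, C6, and C5 is its unsubstituted methylene end. C4 belongs to the remote double bond C1-C4, and three methylene groups link C1 to C6. Bonds C5-C4 and C6-C1 form. C2-C8 rises to a double bond, while C5-C2, C8-C6 and C4-C1 each drop to a single bond. The product `FC(F)(F)C1=CC[C@H](C(F)(F)F)[C@H]2CCC[C@H]12` is drawn with a six-membered ring fused to a five-membered ring. The step drawn here, read from left to right, is an intramolecular Diels-Alder reaction. This saddle point has a trans ring fusion.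

The forecaster reasoned that the group on C8 would weaken the diene as a donor. It reasoned that the group on C4 would lower the acceptor orbital only modestly. It expected a poorer orbital match than in a simple hydrocarbon case. The forecaster thought that the group on C4 would hinder the approach of C5. The forecaster assumed that the lowest minimum of the reactant would be an extended conformer, and that reaching the folded reactive geometry would cost energy. A barrier somewhat above that of a simple hydrocarbon pair was therefore expected. For the overall energy change, two pi bonds becoming two sigma bonds should be strongly favourable. The forecaster reasoned that the tight trans fusion would give part of this back, and that the lost diene conjugation would do the same.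

The level is ωB97M-V/def2-TZVP//B3LYP-D3(BJ)/def2-SVP in the gas phase and the energies are given in electronic energy, unless something else is named; a barrier is counted from the reactant at its lowest located minimum. For this saddle point the calculation gives a barrier of 22.7 kcal/mol in electronic energy above the reactant at its lowest located minimum at ωB97M-V/def2-TZVP//B3LYP-D3(BJ)/def2-SVP in the gas phase. The blind forecast of 27.0 kcal/mol for the barrier in electronic energy above the reactant at its lowest located minimum at ωB97M-V/def2-TZVP//B3LYP-D3(BJ)/def2-SVP in the gas phase came out 4.3 kcal/mol too high.

Across the levels, the barrier in electronic energy above the reactant at its lowest located minimum in the gas phase, always with the saddle point and the minima on both sides as optimised at B3LYP-D3(BJ)/def2-SVP, comes to 18.3 kcal/mol at B3LYP-D3(BJ)/def2-SVP, 21.3 kcal/mol at M06-2X/6-311+G(d,p), 22.6 kcal/mol at M06-2X/def2-TZVP, 17.7 kcal/mol at PBE0-D3(BJ)/def2-TZVP and 22.7 kcal/mol at ωB97M-V/def2-TZVP. Set against the level of the geometries, going from B3LYP-D3(BJ)/def2-SVP to M06-2X/6-311+G(d,p)//B3LYP-D3(BJ)/def2-SVP, in electronic energy in the gas phase, raises the barrier, counted from the reactant at its lowest located minimum, by 3.0 kcal/mol. A further comparison starts from the same point: going from B3LYP-D3(BJ)/def2-SVP to M06-2X/def2-TZVP//B3LYP-D3(BJ)/def2-SVP, in electronic energy in the gas phase, raises the barrier, counted from the reactant at its lowest located minimum, by 4.3 kcal/mol. In the remaining comparison, going from B3LYP-D3(BJ)/def2-SVP to PBE0-D3(BJ)/def2-TZVP//B3LYP-D3(BJ)/def2-SVP, in electronic energy in the gas phase, moves the barrier, counted from the reactant at its lowest located minimum, by 0.5 kcal/mol, which counts as about the same.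

The step leads on to its product. The path has a reaction energy of -44.7 kcal/mol in electronic energy between the minima at the two ends of the path at ωB97M-V/def2-TZVP//B3LYP-D3(BJ)/def2-SVP in the gas phase. The geometry level yields a reaction energy of -40.6 kcal/mol in electronic energy between the minima at the two ends of the path at B3LYP-D3(BJ)/def2-SVP in the gas phase. The step also shows a reaction energy of -43.2 kcal/mol in electronic energy between the separate, relaxed molecules of the two sides at ωB97M-V/def2-TZVP//B3LYP-D3(BJ)/def2-SVP in the gas phase. The blind forecast of -31.0 kcal/mol for the reaction energy in electronic energy between the separate, relaxed molecules of the two sides at ωB97M-V/def2-TZVP//B3LYP-D3(BJ)/def2-SVP in the gas phase came out 12.2 kcal/mol too high.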